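`FC(F)(F)/[CH:9]=[CH:7]/COC/[CH:8]=[CH:3]/[CH:5]=[CH2:6]`

Which bonds have to be made and broken among C3, C5, C6, C7, C8 and C9? Read them off the reaction as drawn: `FC(F)(F)/[CH:9]=[CH:7]/COC/[CH:8]=[CH:3]/[CH:5]=[CH2:6]>>FC(F)(F)[C@@H:9]1[CH2:6][CH:5]=[CH:3][C@H:8]2COC[C@H:7]21`. As drawn, from left to right, this step is an intramolecular Diels-Alder reaction.

Start with the reactant, which you can see is a single open chain. At one end stands a terminal methylene carbon, C6, double-bonded to C5. C5 is joined by a single bond to C3, and C3 is double-bonded to C8, so C6, C5, C3 and C8 make up a conjugated diene. What is attached to C8? A methylene group, then an ether oxygen, then a second methylene group, and that second methylene group stands on C7. C7 is double-bonded to C9, and C9 carries one hydrogen and the trifluoromethyl group.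

So what has to happen? C6 and C9 are joined in a new bond, C6-C9, and C8 and C7 are joined in a new bond, C8-C7. That makes two bonds that form, and you will find no atoms parted from each other anywhere in the drawing. What becomes of the three double bonds? C9-C7 drops to a single bond, C6-C5 drops to a single bond, and C3-C8 drops to a single bond. C5-C3 rises to a double bond.

What do you get? The product has two new rings that share C8-C7: a six-membered carbocycle through C6, C5, C3, C8, C7 and C9, and a five-membered ring made of C8, C7, the two methylene groups and the oxygen. The trifluoromethyl group stands on C9, a ring carbon bonded to C6 and C7.

B3LYP-D3(BJ)/def2-SVP, gas phase, for energies, geometries and harmonic frequencies alike; in this class one molecule passes through the saddle point, and both barriers count from the reactant at its lowest located minimum. Zero-point energy is what a molecule's vibrations keep at absolute zero; a barrier takes in its change from starting point to saddle point. This reaction's barrier: 20.7 kcal/mol in electronic energy, 21.7 kcal/mol with zero-point energy; the correction is +1.0 kcal/mol. In the 338 reactions counted for this class the median correction is +0.8 kcal/mol, four in five from +0.4 kcal/mol to +1.1 kcal/mol. What to try on a further reaction of the class: add 0.8 kcal/mol, allow a margin of 0.4 kcal/mol; at least four cases in five stayed inside that. 20.7 kcal/mol plus 0.8 kcal/mol makes 21.5 kcal/mol; computed: 21.7 kcal/mol; the gap, 0.2 kcal/mol, lies inside the margin.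

How often such an estimate holds was counted on some computed cases of the class; for further cases it may hold less often.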